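The forecaster could see the structures and the bonds that change, and it could see no number of the calculation. The reaction as drawn is `C/[C:5](N)=[C:7](\N)[C:2](N)=[C:4](N)N>>C[C@:5]1(N)[C:4](N)(N)[C:2](N)=[C:7]1N`. On the left stands an open chain of four carbons in the sequence C5, C7, C2, C4, with one double bond between C5 and C7 and another between C2 and C4. C4 bears two amino groups, C2 and C7 bear one each, and C5 bears one amino group and the methyl group. On the right, C4 and C5 are joined, so the chain has become a four-membered ring. C4-C5 forms as a new bond. C2-C7 rises to a double bond. C2-C4 and C7-C5 each drop to a single bond.

The forecaster reasoned that this was a thermal electrocyclic closure of a diene. It thought that amino groups along the whole chain would make the passage over the top somewhat easier. The forecaster argued that the two amino groups on C4 should help carry positive character as the new bond forms. It expected the methyl and amino groups on C5 to help in the same direction. Closing a small ring should cost energy, though. The closure would also give up a conjugated diene for one isolated double bond, and the forecaster concluded that the reaction should run uphill. The forecaster inferred that the transition state should therefore be late. It expected C4-C5 to be fairly short at that point, while still beyond a normal bond. The forecaster judged that the barrier should come out somewhat below that of a bare diene closure.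

The calculation finds a path for this closure with a single imaginary frequency of 296i cm-1, and along the path the bonds change in one stage. Before any heights, the ground rules: unless something else is named, an energy here is an electronic energy at M06-2X/def2-TZVP on geometries from B3LYP-D3(BJ)/def2-SVP in the gas phase, and a barrier is counted from the minimum at the reactant end of the path. Now for the climb itself: the barrier in electronic energy above the minimum at the reactant end of the path in the gas phase, always with the saddle point and the minima on both sides as optimised at B3LYP-D3(BJ)/def2-SVP, comes to 47.9 kcal/mol at B3LYP-D3(BJ)/def2-SVP, 47.4 kcal/mol at ωB97M-V/def2-TZVP and 48.9 kcal/mol at M06-2X/def2-TZVP. The blind forecast of 34.0 kcal/mol for the barrier in electronic energy above the minimum at the reactant end of the path at M06-2X/def2-TZVP//B3LYP-D3(BJ)/def2-SVP in the gas phase was 14.9 kcal/mol too low. The closure as a whole comes with a reaction energy in electronic energy between the minima at the two ends of the path at M06-2X/def2-TZVP//B3LYP-D3(BJ)/def2-SVP in the gas phase that comes to 13.9 kcal/mol.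

Next comes the new bond, the one a chemist would draw first. The optimised structure has a C4-C5 distance of 2.22 Å at the transition state. The forecast of 2.12 Å for C4-C5 was 0.10 Å too short, which counts as a hit. The finished ring has a C4-C5 distance of 1.61 Å at the product end of the path.

Now the electrons: the bond orders are of Wiberg's kind, in the IAO basis and the charges are IAO charges, at B3LYP-D3(BJ)/def2-SVP. The atoms at the two ends of the new bond come first. C4 carries 0.22 e on C4 at the reactant end of the path, then 0.18 e on C4 at the transition state. C5 carries 0.02 e on C5 at the reactant end of the path, then 0.05 e on C5 at the transition state.

The bond between the chain ends comes in with a C4-C5 bond order of 0.42. Inside the old chain, the calculation has a C2-C4 bond order of 1.19, a C2-C7 bond order of 1.46 and a C7-C5 bond order of 1.20. C4-C5 has made 45% of its change in bond order. On where the crossing sits along the path, the blind forecast that the transition state would be late does not hold: the transition state is central.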